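A student asks: how high is the barrier for this step, and how far does the number depend on the level of theory?

Start with the bonds, and read them off the drawn reaction, `O=C1CC[N+:8](=[CH2:7])[N-:3]1.COC[C:9]#[CH:2]>>COC[C:9]1=[CH:2][N:3]2C(=O)CC[N:8]2[CH2:7]1`. Two bonds have to be made: C7-C9 forms and N3-C2 forms. Nothing on the drawing comes apart entirely. Instead, C7-N8 drops to a single bond, and the C9-C2 triple bond drops to a double bond.

Now look at the two partners. The left one is a five-membered ring with a carbonyl group. In that ring N8 carries the positive charge and the double bond to the methylene carbon C7, while N3, next to the carbonyl carbon, carries the negative charge. The right partner has its methoxymethyl group on C9, and C2 is the terminal carbon with its hydrogen. Once C7 is bonded to C9 and N3 to C2, the two nitrogens and these three carbons make a new ring. The product has two five-membered rings that share the nitrogen-nitrogen bond. The step drawn here, read from left to right, is a 1,3-dipolar cycloaddition of an azomethine imine to an alkyne.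

The saddle point and the minima on both sides were optimised at B3LYP-D3(BJ)/def2-SVP. Every other level here is a single point on those structures. Three questions are open. How high is the barrier at the level of the optimisation? What do the other levels give? How far do their numbers lie from the first one?

First the convention: unless something else is named, an energy here is an electronic energy at B3LYP-D3(BJ)/def2-SVP in the gas phase and a barrier is counted from the separated molecules. For the climb to the saddle point, the calculation finds a 3.7 kcal/mol barrier at B3LYP-D3(BJ)/def2-SVP in the gas phase, in electronic energy, above the separated molecules. The first single point yields an 8.5 kcal/mol barrier at ωB97X-D/6-311+G(d,p)//B3LYP-D3(BJ)/def2-SVP in the gas phase, in electronic energy, above the separated molecules. The next single point comes to a 10.4 kcal/mol barrier at ωB97X-D/def2-TZVP//B3LYP-D3(BJ)/def2-SVP in the gas phase, in electronic energy, above the separated molecules.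

Now the product end of the path. The optimised minima give a reaction energy of -63.1 kcal/mol at B3LYP-D3(BJ)/def2-SVP in the gas phase, in electronic energy, between the separate, relaxed molecules of the two sides. The first single point has a reaction energy of -62.0 kcal/mol at ωB97X-D/6-311+G(d,p)//B3LYP-D3(BJ)/def2-SVP in the gas phase, in electronic energy, between the separate, relaxed molecules of the two sides. The next one has a reaction energy of -60.5 kcal/mol at ωB97X-D/def2-TZVP//B3LYP-D3(BJ)/def2-SVP in the gas phase, in electronic energy, between the separate, relaxed molecules of the two sides.

That leaves the third question, taken in the same order. For the first single point, in electronic energy in the gas phase, the change from B3LYP-D3(BJ)/def2-SVP to ωB97X-D/6-311+G(d,p)//B3LYP-D3(BJ)/def2-SVP raises the barrier, counted from the separated molecules, by 4.8 kcal/mol. For the next one, in electronic energy in the gas phase, the change from B3LYP-D3(BJ)/def2-SVP to ωB97X-D/def2-TZVP//B3LYP-D3(BJ)/def2-SVP raises the barrier, counted from the separated molecules, by 6.7 kcal/mol.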